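Study notes, beginning with the drawn structures: `O=S(=O)(c1ccc(Cl)cc1)N1CCc2n[nH]cc2[C@H]1C[OH:3].CC(C)[C:2](=O)[n+:5]1ccc(N2CCCC2)cc1.CC(C)C(=O)[O-:1]>>CC(C)[C:2](=O)[O:3]C[C@@H]1c2c[nH]nc2CCN1S(=O)(=O)c1ccc(Cl)cc1.CC(C)C(=O)[OH:1].c1c[n:5]ccc1N1CCCC1`.

The substrate has a six-membered ring fused to a pyrazole. The ring nitrogen bears a para-chlorophenyl sulfonyl group, and the ring carbon next to that nitrogen bears a methylene with the hydroxyl group, O3 and H3. In the isobutyryl pyrrolidinopyridinium, the acyl carbon C2 is bonded to the positively charged ring nitrogen N5, and a pyrrolidine ring sits opposite N5. The isobutyrate carries its negative charge on O1. On the right, O3 is bonded to C2 in the ester, O1 bears the former H3 in the acid, and N5 is a neutral pyridine nitrogen. So O3-C2 forms, H3-O1 forms, C2-N5 breaks and O3-H3 breaks.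

In kind, the step is an acyl transfer from an acyl pyridinium ion to an alcohol, with a carboxylate taking the proton.

The forecaster was given the drawings, the bonds that change, the method and the questions, and no number. The forecaster pictured the reactants as a tightly bound contact ion pair. The forecaster expected part of that electrostatic stabilisation to be given up, since charge would have to flow from the carboxylate through the alcohol into the acyl unit. The forecaster argued that the charges would stay close together and that the acyl pyridinium ion would be a very strong electrophile. The forecaster thought the pyrrolidine ring would tame it somewhat by delocalising the positive charge. It also expected the isopropyl group to add some hindrance at C2. The forecaster judged the primary alcohol unhindered, with some added hindrance from its neighbouring ring and sulfonamide. The forecaster concluded with one figure for the barrier.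

For the geometry, the forecaster reasoned that the alcohol would be much less acidic than the acid formed, so the proton should not move fully ahead of bond formation. It argued that the developing bond to C2 would raise the acidity of the hydroxyl group, so proton transfer should be advanced at the saddle point. The forecaster expected O3-C2 to remain clearly longer than a finished tetrahedral bond. It also expected O3-H3 to be stretched, with the proton roughly shared but somewhat closer to O3.

First the height of the step. OrbMol v2 (a neural network potential) yielded geometries and energies. The potential approximates ωB97M-V with def2-TZVPD. Every electronic energy carries a correction from a small network taught on similar steps at the potential's target DFT level. Barriers count from the path's first minimum, as gas-phase electronic energy; at the start of the path the molecules form one complex. The calculation gives the step a 15.0 kcal/mol barrier. The blind guess of 11.0 kcal/mol for the barrier lies 4.0 kcal/mol under the calculated value. The step as a whole has a -7.9 kcal/mol reaction energy from start to end of the path, with the products together as one complex. A single conformer and arrangement of the partners was followed, and a lower one is not ruled out.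

Now the bonds. The bond orders are Wiberg's, computed with GFN2-xTB. For the bonds that break, the optimised structure has O3-H3 of length 0.99 Å at the path's reactant end and C2-N5 at 1.46 Å at the start of the path. For the bonds that form, the product has O3-C2 at 1.34 Å at the path's end and H3-O1 at 1.00 Å at the product end. At the pyridine nitrogen, the saddle point has a C2-N5 distance of 1.53 Å in the transition structure and C2-N5 with a bond order of 0.82. On the carboxylate side it shows H3-O1 at 1.05 Å at the transition state and H3-O1 with a bond order of 0.66. Between the alcohol oxygen and the acyl carbon, the computed geometry has O3-C2 with a bond order of 0.35 and O3-C2 at 1.95 Å in the transition state. The guess of 1.70 Å for O3-C2 is 0.25 Å shorter than the calculated value. Over at the hydroxyl group, the saddle point shows O3-H3 with a bond order of 0.17 and O3-H3 at 1.46 Å at the transition state. The guess of 1.20 Å for O3-H3 is 0.26 Å shorter than the calculated value. Electronic energies hold no zero-point energy, while a hydrogen moves in this step. The drawing leaves out a hydrogen bond from the former H3 to a carbonyl oxygen, present at the end. The path ends with the pyridine off the carbon, and a shallow adduct in between cannot be ruled out at the reference level.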